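`N#Cc1cccc([C:8]2=[CH:1][CH2:2][CH2:7]2)c1>>N#Cc1cccc([C:8]([CH:1]=[CH2:2])=[CH2:7])c1`

`CCC[C:8]1=[CH:1][CH2:2][CH2:7]1>>CCC[C:8]([CH:1]=[CH2:2])=[CH2:7]`

Read from left to right, both reactions drawn here are of one class: each is an electrocyclic ring opening of a cyclobutene.

The single change between the two structures is the group on C8: a 3-cyanophenyl group in the 3-cyanophenyl member, a propyl group in the propyl member. Each reactant is a four-membered carbon ring holding one double bond, with the varied group on one of the two alkene carbons. Going round the ring, C8 is double-bonded to C1, C1 is joined to C2, C2 to C7, and C7 back to C8; C1 carries one hydrogen, while C2 and C7 are methylene carbons. In both members, C2-C7 breaks and no new bond forms. As drawn, C1-C8 drops to a single bond, C2-C1 rises to a double bond and C8-C7 rises to a double bond. The varied group stands on C8, which is no end of the breaking bond and is directly bonded to C7, one of its ends. In the 3-cyanophenyl member, C8 is bonded to a carbon of a benzene ring, and the cyano group sits meta to that carbon. In the propyl member, C8 is bonded to the end carbon of a straight chain of three carbons. Each product is an open-chain diene: C8 bears the varied group, a methylene end at C7, and a vinyl group made up of C1 and C2.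

Which barrier is the lower is said only for gaps over 1.0 kcal/mol; each structure is the one optimised in the gas phase, with the solvent model added by a single-point calculation; the numbers compared are electronic energies at B3LYP-D3(BJ)/def2-SVP; the two barriers have the same kind of zero: the reactant at its lowest located minimum.

In the gas phase, the 3-cyanophenyl member has a barrier of 35.4 kcal/mol and the propyl member one of 36.7 kcal/mol, a gap of 1.3 kcal/mol with the 3-cyanophenyl member as the lower.

The 3-cyanophenyl member's barrier stands at 35.4 kcal/mol and the propyl member's at 36.6 kcal/mol in a conductor-like polarizable continuum model of toluene, a gap of 1.2 kcal/mol with the 3-cyanophenyl member as the lower.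

Between the gas phase and the conductor-like model of toluene the two barriers move by 0.0 kcal/mol (the 3-cyanophenyl member) and -0.1 kcal/mol (the propyl member); the gap between the two, counted as the propyl member's barrier less the 3-cyanophenyl member's, changes from +1.3 kcal/mol to +1.2 kcal/mol, by 0.1 kcal/mol.

Across 177 counted pairs of 120 reactions in this class, by size, the median move is 0.1 kcal/mol for a barrier and 0.1 kcal/mol for a gap, and eight gaps of ten move by 0.2 kcal/mol or less; the order that is called in the gas phase, in 110 pairs, stands in the conductor-like model of toluene in 108, is turned round in none and is too close to call in 2; this pair is one of those counted.

For a further pair of this class, the estimate of the gap in the conductor-like model of toluene is the gap in the gas phase, to within 0.2 kcal/mol in eight cases of ten; the barriers themselves move no further in this class: 0.1 kcal/mol in the median against 0.1 kcal/mol; these numbers leave aside how near the continuum model comes to the truth.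

Here the gap moves by 0.1 kcal/mol, which is within the allowance of 0.2 kcal/mol; the 3-cyanophenyl member has the lower barrier in the gas phase and in the conductor-like model of toluene alike: the order holds.

How often such an estimate holds was counted on some computed cases of the class; for further cases it may hold less often.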